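The ring of atoms in which the bonds change belongs to the saddle point of this reaction: `C[CH:1]=O.C[CH:8](C)[CH:2]=O>>C[C:1](=O)[CH:8](C)C.O=[CH2:2]`. In this step a carbon-carbon bond forms, a carbon-hydrogen bond forms, a carbon-carbon bond breaks and a carbon-hydrogen bond breaks; the steps of its class, steps that start from two molecules, taken from a public data set and computed anew, all share this pattern of bonds between the same elements. Membership goes by the changing bonds and by which of them share an atom, not by what else the molecules bear; the largest member has 10 non-hydrogen atoms.

At the saddle point the reacting atoms form a ring of four, with C1 and C2 at opposite corners and H1 and C8 at the other two. One reactant is acetaldehyde, a neutral molecule with a single aldehyde group. Its carbonyl carbon C1 bears a methyl group, the oxygen and the hydrogen H1. The other reactant is isobutyraldehyde, also neutral, with four carbons in a branched chain. Its carbonyl carbon C2 bears the oxygen, one hydrogen and the carbon C8. C8 is a saturated carbon that bears two methyl groups and one hydrogen besides its bond to C2. Each of the two molecules gives up one bond to the ring: C1-H1 breaks in acetaldehyde and C8-C2 breaks in isobutyraldehyde. C8-C1 forms and gives a ketone of five carbons, methyl isopropyl ketone, in which C1 now bears the methyl group, the oxygen and C8. C2-H1 forms and gives formaldehyde, in which C2 now bears the oxygen and two hydrogens.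

The two barriers told here count from the separated molecules; in this class two molecules meet at the saddle point; all at B3LYP-D3(BJ)/def2-SVP, geometries and harmonic frequencies too, as ideal gases at 298.15 K and 1 atm each. The Gibbs free energy of activation is the electronic barrier plus the changes in zero-point energy and thermal enthalpy, plus the entropy term, which is minus the temperature times the change in entropy. A correction of +12.0 kcal/mol leads from this step's barrier of 71.3 kcal/mol in electronic energy to 83.3 kcal/mol in free energy. Taken alone the entropy term amounts to +13.3 kcal/mol; joining two freely moving molecules into one unit at the saddle point trades translation and rotation for vibration. Over 85 counted steps of the class: a median correction of +9.8 kcal/mol, +8.4 kcal/mol to +11.1 kcal/mol for four in five; this step's correction lies over that range. An estimate for a further step of the class: its electronic barrier and 9.8 kcal/mol on top, give or take 1.4 kcal/mol; at least four counted steps in five bear that out. For this step the sum is 81.1 kcal/mol, the computed barrier 83.3 kcal/mol: a gap of 2.2 kcal/mol, outside the margin. B3LYP-D3(BJ)/def2-SVP puts this step's electronic barrier too low: on the same geometries ωB97M-V/def2-TZVP gives 79.8 kcal/mol.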